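`c1ccc(S/[CH:3]=[CH:8]/[CH:9]=[CH2:4])cc1.C[C:1]#[C:2]C#N>>C[C:1]1=[C:2](C#N)[CH2:4][CH:9]=[CH:8][C@H:3]1Sc1ccccc1`

`C/[CH:3]=[CH:8]/[CH:9]=[CH2:4].C[C:1]#[C:2]C#N>>C[C@@H:3]1[CH:8]=[CH:9][CH2:4][C:2](C#N)=[C:1]1C`

Each of the two reactions drawn here, read from left to right, is a Diels-Alder reaction with an alkyne as the dienophile.

The phenylthio member and the methyl member differ at one spot, the group on C3. In the phenylthio member, a sulfur sits on C3 and carries a phenyl ring; in the methyl member, a methyl group sits there. The rest of the two drawings is identical. Each diene is a chain of four carbons, with double bonds between C3 and C8 and between C9 and C4, and C4 is a bare methylene end. The other molecule is the same alkyne in both reactions: a triple bond between C1 and C2, with a methyl group on C1 and a cyano group on C2.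

In both reactions, two bonds form: C4-C2 ties the methylene end to the alkyne carbon bearing the cyano group, and C3-C1 ties the substituted end of the diene to the alkyne carbon bearing the methyl group. No bond breaks as drawn. C8-C3 and C4-C9 each drop to a single bond, C9-C8 rises to a double bond, and C2-C1 drops to a double bond. The varied group therefore stands directly on a reacting atom, one that gains a bond.

Each product is a six-membered ring running through C1, C2, C4, C9, C8 and C3. C3 is now a ring carbon with one hydrogen, and it still holds the phenylthio group or the methyl group, right next to C1.

All barriers here are electronic energies from one level, B3LYP-D3(BJ)/def2-SVP; a barrier means, for both members, the height above the separated molecules; at 1.0 kcal/mol or less a gap counts as too close to call; each structure is the one optimised in the gas phase, with the solvent model added by a single-point calculation.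

The barriers in the gas phase are 17.3 kcal/mol for the phenylthio member and 18.7 kcal/mol for the methyl member: the phenylthio member has the lower barrier, by 1.4 kcal/mol.

In a conductor-like polarizable continuum model of acetonitrile one finds a barrier of 18.0 kcal/mol for the phenylthio member and of 18.4 kcal/mol for the methyl member; with 0.4 kcal/mol between the two, the barriers are too close to call.

The barriers move by +0.7 kcal/mol for the phenylthio member and by -0.3 kcal/mol for the methyl member between the gas phase and the conductor-like model of acetonitrile: the gap (the methyl member's barrier less the phenylthio member's) goes from +1.4 kcal/mol to +0.4 kcal/mol and so moves by 1.0 kcal/mol.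

With 195 pairs of 214 reactions of this class counted, by size, the median move is 0.7 kcal/mol for a barrier and 0.5 kcal/mol for a gap, and eight gaps of ten move by 0.9 kcal/mol or less; of the 122 pairs whose gap is called in the gas phase, the order in the conductor-like model of acetonitrile is the same in 108, the reverse in none and too close to call in 14; the class's count takes in this pair too.

Where a further pair of the class comes in, carry the gap over from the gas phase to the conductor-like model of acetonitrile unchanged and allow 0.9 kcal/mol, which covers eight cases of ten; the barriers themselves move somewhat further: 0.7 kcal/mol in the median against 0.5 kcal/mol, less than twice as far; what is counted is what the change of medium does to a pair's gap, not the error of the continuum model.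

For this pair the gap's move is 1.0 kcal/mol: beyond the 0.9 kcal/mol that covers eight cases of ten; and the order that is called in the gas phase cannot be called in the conductor-like model of acetonitrile.

How often such an estimate holds was counted on some computed cases of the class; for further cases it may hold less often.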